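`C[Se][C@H]1C[C@:5]2(C)[N:6]=[CH:8][C@H:2]1[N:9]=[N:7]2`

The bonds C5-N7 and N9-C2 have to break in `C[Se][C@H]1C[C@:5]2(C)[N:6]=[CH:8][C@H:2]1[N:9]=[N:7]2>>C[Se][C@H]1C[C:5](C)=[N:6][CH:8]=[CH:2]1.[N:9]#[N:7]`. Those are the only two bonds we lose outright, and no bond forms between atoms that start apart. As drawn, from left to right, this step is a retro-Diels-Alder loss of dinitrogen from the bicyclic adduct of an azine and an alkene.

Let us walk through the drawing on the board. C5 and C2 are the bridgeheads, and three bridges of two atoms each run between them: N7 and N9, then N6 and C8, then a carbon pair whose member next to C2 carries the methylselanyl group. C5 also carries a methyl group. C5-N6 rises to a double bond, C2-C8 rises to a double bond, and C8-N6 drops to a single bond. N7-N9, a double bond in the bicycle, leaves as the triple bond of dinitrogen. What remains of the bicycle is a single six-membered ring, with a nitrogen in one of its two double bonds.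

So how high is the saddle point on the way there? Is that one number, or does it move when we evaluate the same structures by other methods? And where does the step end in energy?

We need a convention on the board, and here it is: energies are given in electronic energy at ωB97M-V/def2-TZVP//B3LYP-D3(BJ)/def2-SVP in the gas phase, unless something else is named, and a barrier is counted from the reactant at its lowest located minimum. For this loss of dinitrogen, the calculation finds a barrier of 11.2 kcal/mol in electronic energy above the reactant at its lowest located minimum at ωB97M-V/def2-TZVP//B3LYP-D3(BJ)/def2-SVP in the gas phase.

Now we hold the structures fixed and change only the method that evaluates them. Side by side, the barrier in electronic energy above the reactant at its lowest located minimum in the gas phase, always with the saddle point and the minima on both sides as optimised at B3LYP-D3(BJ)/def2-SVP, comes to 8.1 kcal/mol at B3LYP-D3(BJ)/def2-SVP, 7.0 kcal/mol at B3LYP/6-31G(d), 10.3 kcal/mol at PBE0-D3(BJ)/def2-TZVP, 11.6 kcal/mol at ωB97X-D/def2-TZVP and 11.2 kcal/mol at ωB97M-V/def2-TZVP.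

We can also take these one at a time, each against the method that optimised the structures. To begin, going from B3LYP-D3(BJ)/def2-SVP to B3LYP/6-31G(d)//B3LYP-D3(BJ)/def2-SVP, in electronic energy in the gas phase, lowers the barrier, counted from the reactant at its lowest located minimum, by 1.1 kcal/mol. Next, going from B3LYP-D3(BJ)/def2-SVP to PBE0-D3(BJ)/def2-TZVP//B3LYP-D3(BJ)/def2-SVP, in electronic energy in the gas phase, raises the barrier, counted from the reactant at its lowest located minimum, by 2.2 kcal/mol. Then, going from B3LYP-D3(BJ)/def2-SVP to ωB97X-D/def2-TZVP//B3LYP-D3(BJ)/def2-SVP, in electronic energy in the gas phase, raises the barrier, counted from the reactant at its lowest located minimum, by 3.5 kcal/mol.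

That leaves the other end of the path, with the ring on one side and dinitrogen on the other. We get a reaction energy in electronic energy between the minima at the two ends of the path at B3LYP-D3(BJ)/def2-SVP in the gas phase that comes to -38.7 kcal/mol. We also get a reaction energy in electronic energy between the minima at the two ends of the path at ωB97M-V/def2-TZVP//B3LYP-D3(BJ)/def2-SVP in the gas phase that comes to -39.8 kcal/mol.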